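`COC[C:5]#[N+:2][S-:4].C1C[C:6](=[O:1])CCO1`

On the left, C5 carries a methoxymethyl group: a methylene carbon joined to an ether oxygen that bears a methyl group. C5 is linked to N2 by a triple bond, N2 carries a formal positive charge, and S4, bonded to N2 at the terminus of the chain, carries a formal negative charge. The second molecule is a six-membered ring with one ether oxygen. Its carbonyl carbon C6 stands opposite that ring oxygen, holds O1 by a double bond and has a methylene group on either side. Apart from the carbonyl group, the ring holds four methylene groups and the ether oxygen, and none of these takes part in a bond change as drawn. The reaction as drawn is `COC[C:5]#[N+:2][S-:4].C1C[C:6](=[O:1])CCO1>>COC[C:5]1=[N:2][S:4][C:6]2(CCOCC2)[O:1]1`. The step drawn here, read from left to right, is a 1,3-dipolar cycloaddition of a nitrile sulfide to a carbonyl group.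

Two bonds form, C5-O1 and S4-C6. C5-N2 is drawn triple on the left and double on the right. O1-C6 drops to a single bond. The formal charges on N2 and S4 are gone in the product, where N2 is doubly bonded to C5 and singly bonded to S4. C6 ends up with four single bonds, to O1, to S4 and to its two methylene neighbours. The product has a new five-membered ring, which shares one atom with the six-membered ring.

For all that comes, the level is B3LYP-D3(BJ)/def2-SVP in the gas phase, the energies are given in electronic energy and a barrier is counted from the complex of the two partners, unless something else is named. In addition, by bond order is meant the Wiberg bond order in the IAO basis. Along the path the bonds change in one stage.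

The atoms to look at are those of the two new bonds: C5 with O1, and S4 with C6. In the calculation, the point at 1% of the stretch of the path in which the bonds change has an electronic energy at B3LYP-D3(BJ)/def2-SVP in the gas phase of 6.7 kcal/mol above the complex of the two partners, with 2.56 Å for C5-O1 (bond order 0.02), 2.96 Å for S4-C6 (0.08).

Where does the transition state lie? 51% of the stretch of the path in which the bonds change lies before the transition state. The two forming bonds have made 34% of their change in bond order at the transition state, on average: by that measure (under 40% early, over 60% late) it is early; where it lies on the way, in per cent of the stretch, is another measure.

How high is the transition state? The calculation arrives at a barrier that comes to 15.1 kcal/mol in electronic energy above the complex of the two partners at B3LYP-D3(BJ)/def2-SVP in the gas phase. Beside it stands a barrier that comes to 14.9 kcal/mol in electronic energy above the complex of the two partners at ωB97M-V/def2-TZVP//B3LYP-D3(BJ)/def2-SVP in the gas phase.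

The atoms to return to are again C5 and O1, and S4 and C6. Then the point at 75% of the stretch of the path in which the bonds change has an electronic energy at B3LYP-D3(BJ)/def2-SVP in the gas phase of 5.1 kcal/mol above the complex of the two partners, with 1.63 Å for C5-O1 (bond order 0.73), 2.34 Å for S4-C6 (0.66). The point at 75% of that stretch is not the path's end: its energy stands 27.0 kcal/mol above the minimum at the product end of the path. The step has a -21.9 kcal/mol reaction energy in electronic energy between the minima at the two ends of the path at B3LYP-D3(BJ)/def2-SVP in the gas phase. On the same geometries the more reliable ωB97M-V/def2-TZVP gives this step a reaction energy of -31.3 kcal/mol.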